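`C[C@:7]1(c2cc(F)cc(F)c2)[CH:6]=[CH:2][CH2:9][S:5]1(=O)=O`

Let us look at what sits around the sulfur. S5 carries two oxygens and closes a five-membered ring through two carbons. On one side is C7, a quaternary ring carbon bearing a methyl group and a difluorophenyl group. On the other side is C9, a plain methylene. C7 is joined to C6, C9 is joined to C2, and C6 and C2 share the ring's double bond.

Here is the step as drawn: `C[C@:7]1(c2cc(F)cc(F)c2)[CH:6]=[CH:2][CH2:9][S:5]1(=O)=O>>C/[C:7](c1cc(F)cc(F)c1)=[CH:6]\[CH:2]=[CH2:9].O=[S:5]=O`. As drawn, from left to right, this step is a cheletropic loss of sulfur dioxide from a 3-sulfolene to a diene. Reading the two sides, we see that C7-S5 and C9-S5 both break and that S5 leaves with its two oxygens. In the drawn diene, C7-C6 and C2-C9 are double and C6-C2 is single.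

What should we make of the two carbon-sulfur bonds? The forecaster reasoned that stretching C7-S5 would produce a tertiary benzylic centre helped by the ring and the methyl group. C9 would have no comparable help as a bare methylene. The forecaster concluded that C7-S5 should run ahead of C9-S5. It reasoned that both events would stay within one stage because one reorganization toward the diene would drive them. The forecaster argued that trading a stable ring for a diene and a small molecule would be uphill in electronic energy. The saddle should then sit near the middle of the path. The forecaster expected the aryl and methyl groups on C7 to shave something off the barrier of an unsubstituted sulfolene.

Two conventions come in now. What follows is electronic energy at B3LYP-D3(BJ)/def2-SVP in the gas phase wherever nothing else is named, with each barrier counted from the minimum at the reactant end of the path. The bond orders are of Wiberg's kind, in the IAO basis and the charges are IAO charges.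

Along the path we watch C7-S5 and C9-S5: 25% into the stretch of the path in which the bonds change, the electronic energy at B3LYP-D3(BJ)/def2-SVP in the gas phase stands at 11.5 kcal/mol above the minimum at the reactant end of the path; C7-S5 is 2.23 Å long (bond order 0.46), C9-S5 is 1.98 Å long (0.63).

Where does the transition state lie? The transition state lies at 50% of the stretch of the path in which the bonds change. On the place of the saddle: the blind forecast that the transition state would be central holds: judged by how far the bond changes have come, the transition state is central. The climb to that saddle comes out as a barrier in electronic energy above the minimum at the reactant end of the path at B3LYP-D3(BJ)/def2-SVP in the gas phase that comes to 18.0 kcal/mol. Beside it we set a barrier in electronic energy above the minimum at the reactant end of the path at ωB97M-V/def2-TZVP//B3LYP-D3(BJ)/def2-SVP in the gas phase that comes to 32.5 kcal/mol. The blind forecast of 32.0 kcal/mol for the barrier in electronic energy above the minimum at the reactant end of the path at B3LYP-D3(BJ)/def2-SVP in the gas phase came out 14.0 kcal/mol too high.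

Do C7-S5 and C9-S5 change together or one after the other? C7-S5 is half changed at 40% of the stretch of the path in which the bonds change, and C9-S5 is half changed at 48% of that stretch. The blind forecast that C7-S5 would change before C9-S5 along the path has the numbers leaning in its favour: they put C7-S5 ahead, though not by enough on every measure for a firm call. As for the shape of the path, the forecast that the path would run in one stage holds: along the path the bonds change in one stage.

We turn to C7-S5 and C9-S5 again: 99% into the stretch of the path in which the bonds change, the electronic energy at B3LYP-D3(BJ)/def2-SVP in the gas phase stands at 8.0 kcal/mol above the minimum at the reactant end of the path; C7-S5 is 2.79 Å long (bond order 0.05), C9-S5 is 2.88 Å long (0.06). The point at 99% of that stretch is not the path's end: its energy stands 9.5 kcal/mol above the minimum at the product end of the path. The calculation closes with a reaction energy of -1.5 kcal/mol in electronic energy between the minima at the two ends of the path at B3LYP-D3(BJ)/def2-SVP in the gas phase. This step's reaction energy is better taken from ωB97M-V/def2-TZVP, which on the same geometries gives +11.2 kcal/mol. In electronic energy the step is therefore uphill, not downhill.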